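Let us begin with what you can read off the drawing. Here is the reaction: `Clc1ccccc1[N:7]=[N+:5]=[N-:6].O=[N+]([O-])[C:8]1=[CH:1]CCC1>>O=[N+]([O-])[C@:8]12CCC[C@H:1]1[N:6]=[N:5][N:7]2c1ccccc1Cl`. On the left stands the azide, a chain of three nitrogens running N7, N5, N6. What sits on N7? A benzene ring, and that ring has a chlorine on the carbon next to the one bonded to N7. N5, in the middle, has a formal positive charge. N6, at the open end of the chain, has a formal negative charge and is bonded to N5 alone.

Now turn to the second partner. It is a ring of five carbons. Three of those ring atoms are methylene groups. The other two are C8 and C1, joined by the double bond. What sits on them? C8 carries the nitro group, and C1 carries one hydrogen and has a methylene group as its neighbour in the ring.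

Which bonds must change? Compare the two sides and you find that two bonds form, N7-C8 and N6-C1. C8-C1 drops to a single bond. N7-N5 drops to a single bond as well. A new ring closes through N7, N5, N6, C1 and C8, and you can see that N7, with its benzene ring, ends up on C8, the carbon with the nitro group.

As drawn, from left to right, this step is a 1,3-dipolar cycloaddition of an azide to an alkene.

You need two conventions from here on. The setting, unless another is named: electronic energy, B3LYP-D3(BJ)/def2-SVP, the gas phase, with a barrier measured from the complex of the two partners. Also, by bond order is meant the Wiberg bond order in the IAO basis. The path runs in one stage.

Where does the transition state lie? The transition state comes at 43% of the stretch of the path in which the bonds change. And how far have the new bonds come there? The two forming bonds have made 36% of their change in bond order at the transition state, on average: by that measure (under 40% early, over 60% late) it is early; where it lies on the way, in per cent of the stretch, is another measure.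

How high is that saddle point? The computed answer is a barrier of 17.8 kcal/mol above the complex of the two partners, in electronic energy at B3LYP-D3(BJ)/def2-SVP in the gas phase. Right beside it stands a barrier of 21.8 kcal/mol above the complex of the two partners, in electronic energy at ωB97M-V/def2-TZVP//B3LYP-D3(BJ)/def2-SVP in the gas phase.

Now keep your eye on N7 and C8, and on N6 and C1: the point at 50% of the stretch of the path in which the bonds change has an electronic energy at B3LYP-D3(BJ)/def2-SVP in the gas phase of 17.2 kcal/mol above the complex of the two partners, with 2.12 Å for N7-C8 (bond order 0.35), 1.93 Å for N6-C1 (0.52).

Stay with N7-C8 and N6-C1 once more: the point at 98% of that stretch has an energy of -11.8 kcal/mol, with 1.58 Å for N7-C8 (bond order 0.89), 1.50 Å for N6-C1 (0.96).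

From the point at 98% of that stretch the energy has 7.5 kcal/mol yet to fall to the minimum at the product end of the path. The calculation gives a reaction energy that comes to -19.3 kcal/mol between the minima at the two ends of the path, in electronic energy at B3LYP-D3(BJ)/def2-SVP in the gas phase.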